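`[CH:3]#[N+:4][CH2-:9].C1C[C:5](=[O:6])C1`

One swap between the two structures: the hydrogen on C3 of `C#[N+][CH2-]` is replaced by a methyl group in `[CH2-][N+]#CC`. The partner in both reactions is the same ketone, `[O:6]=[C:5]1CCC1`, a four-membered ring with its carbonyl carbon labelled C5 and the oxygen O6.

Drawn out for the hydrogen member, the step is `[CH:3]#[N+:4][CH2-:9].C1C[C:5](=[O:6])C1>>C1C[C:5]2(C1)[CH:3]=[N:4][CH2:9][O:6]2`. Two bonds form: C3-C5 and C9-O6. C5-O6 drops to a single bond, and C3-N4 drops from a triple to a double bond. Reading along the chain, C3 is bonded to N4 and N4 to C9, which puts C9 two bonds away from C3. The swapped group therefore stands directly on an atom that gains a bond, and the other reacting end of that molecule is two bonds off.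

The open questions, in the order I want them. What does a methyl group on C3 do to the barrier? Does the distance across C3-C5 differ between the two transition states? What happens at C9-O6, away from the group? And where does each reaction end?

The barrier comes first. The level is ωB97M-V/def2-TZVP//B3LYP-D3(BJ)/def2-SVP in the gas phase and the energies are given in electronic energy, unless something else is named; a barrier is counted from the separated molecules. For this pair, going from the hydrogen member to the methyl member lowers the barrier in electronic energy above the separated molecules at ωB97M-V/def2-TZVP//B3LYP-D3(BJ)/def2-SVP in the gas phase by 2.0 kcal/mol, from 4.8 kcal/mol to 2.8 kcal/mol.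

Now the two transition states, one bond at a time, beginning with the bond at the atom that carries the group. The hydrogen member has a C3-C5 distance of 2.06 Å at the transition state of the hydrogen member. The methyl member has a C3-C5 distance of 2.09 Å at the transition state of the methyl member.

Which of the two new bonds has come further in each member? The bond orders are of Wiberg's kind, in the IAO basis, at B3LYP-D3(BJ)/def2-SVP. At the transition state of the hydrogen member, C3-C5 is further along than C9-O6. Likewise, at the transition state of the methyl member, C3-C5 is further along than C9-O6. As for the place on the path, the transition state is early in both members.

Next, the remote bond and the overall evenness. The two members are about the same in the C9-O6 distance, the mean share of their change in bond order that the two forming bonds have made and the synchronicity, all at the transition state.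

Both paths end in a spiro compound, `C1=NCOC12CCC2` and `CC1=NCOC12CCC2`, with a five-membered ring sharing one atom with the original four-membered ring. Comparing the two ends, the reaction energy in electronic energy between the separate, relaxed molecules of the two sides at ωB97M-V/def2-TZVP//B3LYP-D3(BJ)/def2-SVP in the gas phase for the hydrogen member, -58.1 kcal/mol, is higher than that for the methyl member, -60.7 kcal/mol.

One more look at the barriers, for my own reference: the barrier in electronic energy above the separated molecules at B3LYP-D3(BJ)/def2-SVP in the gas phase for the hydrogen member, 3.7 kcal/mol, is higher than that for the methyl member, 1.1 kcal/mol.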